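The drawing of `C/[N:3]=[C:8](\c1ccncc1)[O:1][c:9]1ccccc1>>C[N:3]([C:8](c1ccncc1)=[O:1])[c:9]1ccccc1` places a methyl group on N3, a pyridine ring on C8, and a phenyl ring on O1, held there through its ring carbon C9. As drawn, from left to right, this step is a Chapman rearrangement. The reactant, `C/[N:3]=[C:8](/[O:1][c:9]1ccccc1)c1ccncc1`, is an imidate: C8 is doubly bonded to N3 and singly bonded to O1 and to a carbon of the pyridine ring. That carbon lies opposite the ring nitrogen across the six-membered ring. The phenyl ring carries no substituent beyond O1, and C8 and N3 bear no hydrogen. The product, `C[N:3]([C:8](=[O:1])c1ccncc1)[c:9]1ccccc1`, is an amide and an isomer of the reactant: N3 is bonded to three carbons, the methyl carbon, C8 and C9, and O1 has C8 as its sole neighbour. C9 passes from one end of the three-atom chain O1, C8, N3 to the other end. The C9-O1 bond breaks and the C9-N3 bond forms. In the same step, the O1-C8 bond rises to a double bond and the C8-N3 bond drops to a single bond. Neither structure carries a formal charge. Every structure stays as optimised in the gas phase; a solvent model changes the energy alone; all barriers rest on electronic energies from B3LYP-D3(BJ)/def2-SVP; barriers are heights above the reactant at its lowest located minimum. For this step a barrier of 40.6 kcal/mol in the gas phase stands beside one of 39.3 kcal/mol in a conductor-like polarizable continuum model of acetonitrile; that makes a shift of -1.3 kcal/mol. In the class as counted, 151 steps, eight of ten shifts lie from -3.5 kcal/mol to -1.1 kcal/mol, around a median of -2.1 kcal/mol; this step, itself counted, lies within that span. With a further step of the class in view, the barrier in the conductor-like model of acetonitrile is estimated as the one in the gas phase less 2.1 kcal/mol, plus or minus 1.4 kcal/mol, the span's greatest distance from the median; the margin is as wide as the shift scatters in the class and says nothing of a model's accuracy; with 1.4 kcal/mol of margin on 2.1 kcal/mol, eight cases of ten share the sign of the shift, while its size runs from -3.5 kcal/mol to -1.1 kcal/mol. Taking this step as the case, 40.6 kcal/mol less 2.1 kcal/mol is 38.5 kcal/mol; computed in the conductor-like model of acetonitrile, the barrier is 39.3 kcal/mol, a distance of 0.8 kcal/mol, inside the margin; without the 2.1 kcal/mol of the rule the gap is 1.3 kcal/mol.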